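What happens to this ring closure when the methoxy group on the diene is swapped for a phenyl group?

Start with what the drawing tells us. Here is the methoxy member: `CO/[CH:7]=[CH:5]/[CH:2]=[CH:9]/C.FC(F)[CH:6]=[O:3]>>CO[C@H:7]1[CH:5]=[CH:2][C@@H:9](C)[C@H:6](C(F)F)[O:3]1`. The diene chain runs C7, C5, C2, C9. C9 carries a methyl group, and C7 carries the methoxy group through its oxygen. The partner is `[O:3]=[CH:6]C(F)F`, where C6 carries a difluoromethyl group and a double bond to O3. Two bonds form, C9-C6 and C7-O3, and a six-membered ring closes. In the product, C2-C5 rises to a double bond, C9-C2 and C5-C7 drop to single bonds, and C6-O3 drops to a single bond.

Now look at the phenyl member's diene, `C/[CH:9]=[CH:2]/[CH:5]=[CH:7]/c1ccccc1`. The one change stands on C7, an atom that gains a bond, and everything else stays as it was. That leaves three questions for us. How high is each barrier? What does the bond at C7 look like at each transition state? And what about the other new bond, at the methyl end?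

Take the energies first. What follows is electronic energy at ωB97M-V/def2-TZVP on geometries from B3LYP-D3(BJ)/def2-SVP in the gas phase, with each barrier counted from the separated molecules, wherever nothing else is named. The members are compared by their exo transition states, and the endo ones are left out. In the calculation, from the methoxy member to the phenyl member the barrier in electronic energy above the separated molecules at ωB97M-V/def2-TZVP//B3LYP-D3(BJ)/def2-SVP in the gas phase goes up by 4.4 kcal/mol, from 15.2 kcal/mol to 19.6 kcal/mol.

Now for the transition states, one bond at a time. By bond order is meant the Wiberg bond order in the IAO basis, by charge the IAO charge, at B3LYP-D3(BJ)/def2-SVP. The changed group sits on C7. The bond to ask about next is C7-O3. The methoxy member has C7-O3 at 2.13 Å at the transition state of the methoxy member, and the phenyl member has C7-O3 at 2.10 Å at the transition state of the phenyl member.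

Which of the two new bonds has come further in each member? At the transition state of the methoxy member, C7-O3 is less advanced than C9-C6, and at the transition state of the phenyl member, C7-O3 is less advanced than C9-C6. At the methyl end, the two members are about the same in the C9-C6 distance, the charge on C9 and the charge on C6, all at the transition state.

What charge do the two atoms of the C7-O3 bond carry? For the carbon, the charge on C7 at the transition state of the phenyl member, 0.01 e, is more negative than that at the transition state of the methoxy member, 0.20 e. For the oxygen, the charge on O3 at the transition state of the phenyl member, -0.46 e, is more positive than that at the transition state of the methoxy member, -0.49 e.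

Where along the path does each saddle point stand? The calculation places them like this: the transition state of the methoxy member is early, while the transition state of the phenyl member is central.

And where does the step end? For the two ring products, the reaction energy in electronic energy between the separate, relaxed molecules of the two sides at ωB97M-V/def2-TZVP//B3LYP-D3(BJ)/def2-SVP in the gas phase for the phenyl member, -30.2 kcal/mol, is higher than that for the methoxy member, -36.4 kcal/mol.

You can also compare the barriers from the method that optimised the geometries: the barrier in electronic energy above the separated molecules at B3LYP-D3(BJ)/def2-SVP in the gas phase for the phenyl member, 12.7 kcal/mol, is higher than that for the methoxy member, 8.1 kcal/mol.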